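In `Fc1c(F)c(F)c([C:8]2=[CH:7][CH:9]=[CH:1][C@H:3]2[SiH3:6])c(F)c1F>>Fc1c(F)c(F)c([C:8]2=[CH:3][C@H:1]([SiH3:6])[CH:9]=[CH:7]2)c(F)c1F`, one bond has to be made, Si6-C1, and one has to be broken, Si6-C3. Both belong to the same silicon atom, Si6, which carries three hydrogens. C1 and C3 are directly bonded neighbours in one five-membered carbon ring, so the silyl group passes to the adjacent ring carbon. Going round that ring in the reactant, one meets C8, C7, C9, C1 and C3. C8 carries the pentafluorophenyl group, C8 and C7 share one double bond, C9 and C1 share the other, and C3 is the saturated ring carbon, bearing a hydrogen and the silyl group. The product has the same ring and the same substituents in a new arrangement. C1 is now the saturated ring carbon, bearing a hydrogen and the silyl group, while C3 is double-bonded to C8 and C9 to C7. The silyl group therefore cannot change places while the double bonds stay where they are. C3-C8 rises to a double bond and C7-C8 drops to a single bond. C9-C7 rises to a double bond and C1-C9 drops to a single bond. The ring has two double bonds on each side of the arrow, though neither of the original pair survives. The pentafluorophenyl group stays on C8, the hydrogen on C3 stays on C3, and the hydrogen on C1 stays on C1. Nothing enters or leaves the molecule: one isomer becomes another. How high is the barrier to this passage of silicon between neighbouring carbons?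

Energies are electronic, at B3LYP-D3(BJ)/def2-SVP; the barrier is counted from the minimum at the reactant end of the path; each number in a solvent rests on single points at the gas-phase geometries and is set against the gas phase; 0.5 kcal/mol or less counts as about the same. For the passage of Si6 from C3 to C1 the calculation gives a barrier of 14.8 kcal/mol in the gas phase. In the conductor-like model acetonitrile lowers the barrier by 0.7 kcal/mol and toluene lowers it by 0.4 kcal/mol: the second counts as about the same as in the gas phase. In SMD acetonitrile lowers the barrier by 0.8 kcal/mol and toluene lowers it by 0.4 kcal/mol: the second counts as about the same as in the gas phase. Which of the two continuum models is used, the conductor-like one or SMD, moves the barrier by no more than 0.5 kcal/mol for either solvent. Charges are IAO charges. The labelled atoms as drawn are the ring carbons C1, C3, C7, C8 and C9 and the silicon atom Si6: at them Si6-C3 breaks, Si6-C1 forms, C3-C8 and C9-C7 rise to double bonds, and C1-C9 and C7-C8 drop to single bonds. At the transition state the labelled atoms bear about as much charge, signs aside, as at the reactant end of the path. In every 100 steps computed alike whose labelled atoms bear about as much charge, signs aside, at the transition state, acetonitrile in the conductor-like model lowers the barrier in 46, raises it in 18 and leaves it about the same in 36: this step belongs to the 46 with the lower barrier; in SMD acetonitrile lowers this step's barrier.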